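Here is my question: for `C[n:6]1[n:3][n:2][c:1](-c2ccc(C(F)F)cc2)[n:5]1>>C[N-:6][N+:5]#[C:1]c1ccc(C(F)F)cc1.[N:3]#[N:2]`, what does the top of the path look like, and how high does it lie?

The forecaster thought at once of the ring, and it reasoned that the ring's delocalisation would have to be given up before the new bonding had developed. As drawn, from left to right, this step is a loss of dinitrogen from a 2,5-disubstituted tetrazole to a nitrile imine.

Take the drawing slowly. Walk around the ring from the nitrogen that bears the methyl group: N6 is bonded to N3, N3 to N2, N2 to C1, C1 to N5, and N5 back to N6. The aryl ring, with its difluoromethyl group, stands on C1. Two ring bonds must break, C1-N2 and N6-N3. What leaves is the pair N3 and N2, as dinitrogen. What stays is the chain of C1, N5 and N6, with the aryl ring at one end and the methyl group at the other.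

The forecaster reasoned that the lost delocalisation would supply a good part of the barrier. The forecaster reasoned that N6-N3 would be the weaker of the two breaking bonds and that it would stretch further. It reasoned that C1-N2 would stretch somewhat less, because the aryl-bearing carbon would hold on to its partner longer as its bond to N5 built up. Both bonds were expected to lie beyond their ring lengths with the fragments still joined, and the forecaster concluded that the transition state would be central on the path.

So three questions stand open: how far each bond stretches, where on the path the top lies, and how high it is. Let us take them in that order, with the calculation in hand.

In the calculation the ring starts out with a C1-N2 distance of 1.36 Å at the reactant end of the path and an N6-N3 distance of 1.33 Å. The optimised saddle point has a C1-N2 distance of 1.83 Å at the transition state. The forecast of 1.95 Å for C1-N2 came out 0.12 Å too long, which counts as a hit. The other breaking bond shows an N6-N3 distance of 2.18 Å, and the forecast of 2.05 Å for N6-N3 came out 0.13 Å too short, which counts as a hit.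

This saddle point carries a single imaginary frequency of 408i cm-1. Within that mode, C1-N2 makes up 81% of the stretching of the two breaking bonds in the imaginary mode, and N6-N3 makes up 19% of the stretching of the two breaking bonds in the imaginary mode.

Now, where on the path does this point lie? For that question, charges are IAO charges and bond orders are Wiberg bond orders in the IAO basis, at B3LYP-D3(BJ)/def2-SVP. The saddle point holds a C1-N2 bond order of 0.50 at the transition state and an N6-N3 bond order of 0.32. Beside them stand a C1-N5 bond order of 1.84 and an N3-N2 bond order of 2.54. Counted as progress, C1-N2 stands at 63% of its change in bond order, and N6-N3 stands at 76% of its change in bond order. On average the two breaking bonds stand at 69% of their change in bond order, with a synchronicity of 0.91 at the transition state. Along the path the bonds change in one stage. The blind forecast that the transition state would be central does not hold: the saddle point is late.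

The charges on the methyl-bearing nitrogen can be read along the same stretch of path, which runs from N6 with a charge of 0.15 e at the reactant end of the path to N6 with a charge of -0.17 e at the transition state.

That leaves the height. Unless something else is named, an energy here is an electronic energy at ωB97M-V/def2-TZVP on geometries from B3LYP-D3(BJ)/def2-SVP in the gas phase, and a barrier is counted from the minimum at the reactant end of the path. Look at the far end of the path before the top: the step comes with a reaction energy in electronic energy between the minima at the two ends of the path at ωB97M-V/def2-TZVP//B3LYP-D3(BJ)/def2-SVP in the gas phase that comes to 28.5 kcal/mol. For the climb itself, on the geometries optimised at B3LYP-D3(BJ)/def2-SVP, the saddle point's and those of the minima on both sides, the barrier in electronic energy above the minimum at the reactant end of the path in the gas phase comes to 44.3 kcal/mol at B3LYP-D3(BJ)/def2-SVP, 50.8 kcal/mol at M06-2X/6-311+G(d,p), 53.3 kcal/mol at PBE0-D3(BJ)/def2-SVP, 52.1 kcal/mol at ωB97X-D/6-311+G(d,p) and 52.3 kcal/mol at ωB97M-V/def2-TZVP. The blind forecast of 42.0 kcal/mol for the barrier in electronic energy above the minimum at the reactant end of the path at ωB97M-V/def2-TZVP//B3LYP-D3(BJ)/def2-SVP in the gas phase came out 10.3 kcal/mol too low.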